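I begin with the bonds in `CC(=O)O[C:1]([CH:7]=[CH2:9])=[CH2:3].c1cc(C[CH:2]=[O:6])co1>>CC(=O)O[C:1]1=[CH:7][CH2:9][O:6][C@H:2](Cc2ccoc2)[CH2:3]1`. C3-C2 and C9-O6 have to form, and no bond breaks outright. C3-C1 drops to a single bond, C7-C9 drops to a single bond, C2-O6 drops to a single bond, and C1-C7 rises to a double bond. The acetoxy group stays on C1. The furan ring rides along on its methylene link at C2.

As drawn, from left to right, this step is a hetero-Diels-Alder reaction of a diene with a heterodienophile.

At the saddle point the reacting atoms C1, C7, C9, O6, C2 and C3 form a ring, exo in shape. The saddle point and the minima on both sides were optimised at B3LYP-D3(BJ)/def2-SVP. Every other level I use is a single point on those structures. Two questions are open. How high is the barrier, and how much energy does the step release? And how far does each number differ from level to level?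

I start at the level of the structures. Here the level is B3LYP-D3(BJ)/def2-SVP in the gas phase, energies are told in electronic energy and a barrier is measured from the separated molecules, save where something else is named. The calculation finds a barrier of 18.1 kcal/mol at B3LYP-D3(BJ)/def2-SVP in the gas phase, in electronic energy, above the separated molecules. Beside it stands a reaction energy of -29.9 kcal/mol at B3LYP-D3(BJ)/def2-SVP in the gas phase, in electronic energy, between the separate, relaxed molecules of the two sides.

Now I change one thing: the basis set. What does the step look like then? Here I have a barrier of 16.4 kcal/mol at B3LYP-D3(BJ)/6-31G(d)//B3LYP-D3(BJ)/def2-SVP in the gas phase, in electronic energy, above the separated molecules. The energy of the whole step is a reaction energy of -30.9 kcal/mol at B3LYP-D3(BJ)/6-31G(d)//B3LYP-D3(BJ)/def2-SVP in the gas phase, in electronic energy, between the separate, relaxed molecules of the two sides. From B3LYP-D3(BJ)/def2-SVP to B3LYP-D3(BJ)/6-31G(d)//B3LYP-D3(BJ)/def2-SVP the barrier, counted from the separated molecules, falls by 1.7 kcal/mol; both barriers are in electronic energy in the gas phase.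

Next I change functional and basis set at once. This level brings a barrier of 22.1 kcal/mol at M06-2X/6-311+G(d,p)//B3LYP-D3(BJ)/def2-SVP in the gas phase, in electronic energy, above the separated molecules. For the whole step I note a reaction energy of -32.1 kcal/mol at M06-2X/6-311+G(d,p)//B3LYP-D3(BJ)/def2-SVP in the gas phase, in electronic energy, between the separate, relaxed molecules of the two sides. From B3LYP-D3(BJ)/def2-SVP to M06-2X/6-311+G(d,p)//B3LYP-D3(BJ)/def2-SVP the barrier, counted from the separated molecules, rises by 4.0 kcal/mol; both barriers are in electronic energy in the gas phase.

Three levels remain, and they share one basis set. I take them one functional after another. The first brings a barrier of 18.4 kcal/mol at PBE0-D3(BJ)/def2-TZVP//B3LYP-D3(BJ)/def2-SVP in the gas phase, in electronic energy, above the separated molecules. With it goes a reaction energy of -33.8 kcal/mol at PBE0-D3(BJ)/def2-TZVP//B3LYP-D3(BJ)/def2-SVP in the gas phase, in electronic energy, between the separate, relaxed molecules of the two sides. From B3LYP-D3(BJ)/def2-SVP to PBE0-D3(BJ)/def2-TZVP//B3LYP-D3(BJ)/def2-SVP the barrier, counted from the separated molecules, moves by 0.3 kcal/mol: the two values count as about the same; both barriers are in electronic energy in the gas phase.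

On to the second of the three. I write down a barrier of 23.0 kcal/mol at ωB97M-V/def2-TZVP//B3LYP-D3(BJ)/def2-SVP in the gas phase, in electronic energy, above the separated molecules. The step itself comes to a reaction energy of -31.2 kcal/mol at ωB97M-V/def2-TZVP//B3LYP-D3(BJ)/def2-SVP in the gas phase, in electronic energy, between the separate, relaxed molecules of the two sides. From B3LYP-D3(BJ)/def2-SVP to ωB97M-V/def2-TZVP//B3LYP-D3(BJ)/def2-SVP the barrier, counted from the separated molecules, rises by 4.9 kcal/mol; both barriers are in electronic energy in the gas phase.

One level is left. It yields a barrier of 24.0 kcal/mol at ωB97X-D/def2-TZVP//B3LYP-D3(BJ)/def2-SVP in the gas phase, in electronic energy, above the separated molecules. Its figure for the step is a reaction energy of -30.3 kcal/mol at ωB97X-D/def2-TZVP//B3LYP-D3(BJ)/def2-SVP in the gas phase, in electronic energy, between the separate, relaxed molecules of the two sides. From B3LYP-D3(BJ)/def2-SVP to ωB97X-D/def2-TZVP//B3LYP-D3(BJ)/def2-SVP the barrier, counted from the separated molecules, rises by 5.9 kcal/mol; both barriers are in electronic energy in the gas phase.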